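I begin with the drawing: `C[N+:9](=[CH2:1])[N-:4]C(=O)C(F)(F)F.OC[C:6]#[CH:3]>>C[N:9]1[CH2:1][C:6](CO)=[CH:3][N:4]1C(=O)C(F)(F)F`. N9 carries a methyl group and a positive charge, and it is double-bonded to the methylene carbon C1. N4 sits next to N9, carries the negative charge and bears the trifluoroacetyl group. On the alkyne, C6 bears the hydroxymethyl group, and C3 is the terminal carbon with its hydrogen. Two bonds must form: C1-C6 and N4-C3. C1-N9 drops to a single bond. C6-C3 is drawn triple on the left and double on the right. The product holds a ring of five atoms: N9, C1, C6, C3 and N4.

The step drawn here, read from left to right, is a 1,3-dipolar cycloaddition of an azomethine imine to an alkyne.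

Now I fix the structures. The saddle point and the minima on both sides come from an optimisation at B3LYP-D3(BJ)/def2-SVP in gas phase, and every other level is a single point on those structures. Two questions are open. How high is the barrier at the level of the optimisation? How far does the number shift at each other level?

I settle the convention: here the level is B3LYP-D3(BJ)/def2-SVP in the gas phase, energies are told in electronic energy and a barrier is measured from the separated molecules, save where something else is named. The calculation gives a barrier of 4.5 kcal/mol in electronic energy above the separated molecules at B3LYP-D3(BJ)/def2-SVP in the gas phase. The full step carries a reaction energy that comes to -62.8 kcal/mol in electronic energy between the separate, relaxed molecules of the two sides at B3LYP-D3(BJ)/def2-SVP in the gas phase.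

I take the levels one by one and keep the basis set for the next one, B3LYP/def2-SVP. The saddle point now stands at a barrier of 12.1 kcal/mol in electronic energy above the separated molecules at B3LYP/def2-SVP//B3LYP-D3(BJ)/def2-SVP in the gas phase. Going from B3LYP-D3(BJ)/def2-SVP to B3LYP/def2-SVP//B3LYP-D3(BJ)/def2-SVP, in electronic energy in the gas phase, raises the barrier, counted from the separated molecules, by 7.6 kcal/mol. For the full step I write down a reaction energy that comes to -55.7 kcal/mol in electronic energy between the separate, relaxed molecules of the two sides at B3LYP/def2-SVP//B3LYP-D3(BJ)/def2-SVP in the gas phase.

Now the basis set changes: B3LYP-D3(BJ)/def2-TZVP. On the same structures I get a barrier of 9.7 kcal/mol in electronic energy above the separated molecules at B3LYP-D3(BJ)/def2-TZVP//B3LYP-D3(BJ)/def2-SVP in the gas phase. Going from B3LYP-D3(BJ)/def2-SVP to B3LYP-D3(BJ)/def2-TZVP//B3LYP-D3(BJ)/def2-SVP, in electronic energy in the gas phase, raises the barrier, counted from the separated molecules, by 5.2 kcal/mol. The full step here carries a reaction energy that comes to -54.0 kcal/mol in electronic energy between the separate, relaxed molecules of the two sides at B3LYP-D3(BJ)/def2-TZVP//B3LYP-D3(BJ)/def2-SVP in the gas phase.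

One level remains, M06-2X/6-31G(d), with another functional and another basis set. The step carries a reaction energy that comes to -64.6 kcal/mol in electronic energy between the separate, relaxed molecules of the two sides at M06-2X/6-31G(d)//B3LYP-D3(BJ)/def2-SVP in the gas phase. The saddle point stands at a barrier of 7.3 kcal/mol in electronic energy above the separated molecules at M06-2X/6-31G(d)//B3LYP-D3(BJ)/def2-SVP in the gas phase. Going from B3LYP-D3(BJ)/def2-SVP to M06-2X/6-31G(d)//B3LYP-D3(BJ)/def2-SVP, in electronic energy in the gas phase, raises the barrier, counted from the separated molecules, by 2.8 kcal/mol.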